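What does the step `c1ccc(-[c:2]2nc[cH:7][n:4][n:5]2)cc1.C1CC1[C:6]#[CH:3]>>c1ccc(-[c:2]2nc[cH:7][cH:3][c:6]2C2CC2)cc1.[N:4]#[N:5]` do to its atoms, and what does its barrier say for a next step of its class?

In `c1ccc(-[c:2]2nc[cH:7][n:4][n:5]2)cc1`, a six-membered ring with three nitrogens, C2 bears a phenyl group and stands between N5 and an unlabelled ring nitrogen; C7 bears one hydrogen and stands between N4 and an unlabelled ring carbon, and N4 and N5 are bonded to each other. In `[CH:3]#[C:6]C1CC1`, C6 bears a cyclopropyl group, C3 bears the terminal hydrogen, and a triple bond joins the two.

The step drawn here, read from left to right, is a Diels-Alder reaction of a triazine or pyridazine with an alkyne in which dinitrogen leaves in the same kinetic step. From the saddle point the path followed at this level leads down to the aromatic ring and dinitrogen and passes the bicyclic adduct's geometry without stopping at a minimum.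

The alkyne carbons add across C2 and C7 of the ring: C2-C6 forms and C7-C3 forms, a new bond at each of the two ring carbons. Each of these carbons also gives up its bond to nitrogen: C2-N5 breaks and N4-C7 breaks. N5-N4, a ring bond in the reactant, becomes the triple bond of `N#N`, which leaves the ring. C6-C3, triple in the alkyne, is a ring bond of `c1ccc(-[c:2]2nc[cH:7][cH:3][c:6]2C2CC2)cc1`, a pyridine. In that new ring the phenyl group on C2 stands next to the cyclopropyl group on C6, C3 and C7 are neighbours with one hydrogen each, and the ring nitrogen is the unlabelled one beside C2.

Gas phase, electronic energies, barriers from the separated molecules; the geometries come from B3LYP-D3(BJ)/def2-SVP. +4.9 kcal/mol: by so much this step's barrier moves from B3LYP-D3(BJ)/def2-SVP, 18.1 kcal/mol, to ωB97M-V/def2-TZVP, 23.0 kcal/mol. The moves of 296 steps computed alike in its class have the median +4.1 kcal/mol; eight of ten are found in the span from +3.0 kcal/mol to +6.4 kcal/mol: this step lies inside that span. The class's median added to the barrier at B3LYP-D3(BJ)/def2-SVP estimates the barrier at ωB97M-V/def2-TZVP for a next step computed alike, 2.3 kcal/mol being the allowance: the sum lay that near in eight of ten or more of the steps counted. Before anything is added, this step's two barriers stand 4.9 kcal/mol apart; once the median is added the distance is 0.8 kcal/mol (the sum: 22.2 kcal/mol): within the allowance. This step is one of the 296 steps counted.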